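`CC[C:6]([CH:1]=[CH2:3])=[CH2:5].N#C/[CH:7]=[CH:2]/Cl`

The ring of six atoms in which the bonds change runs C3, C2, C7, C5, C6, C1 and back to C3; four of these atoms come from one molecule and two from the other. The four belong to the diene `C=CC(=C)CC`, labelled `CC[C:6]([CH:1]=[CH2:3])=[CH2:5]`, in which C5 and C3 are the two methylene ends and C6 and C1 are the two inner carbons. C5 is double-bonded to C6, C6 is singly bonded to C1, and C1 is double-bonded to C3. C6 bears an ethyl group and C1 bears one hydrogen. The other two atoms belong to the alkene `N#C/C=C/Cl`, labelled `N#C/[CH:7]=[CH:2]/Cl`. Its double bond joins C7, which bears a cyano group and one hydrogen, to C2, which bears a chlorine atom and one hydrogen; the cyano group and the chlorine atom stand trans to one another as drawn. The whole reaction is `CC[C:6]([CH:1]=[CH2:3])=[CH2:5].N#C/[CH:7]=[CH:2]/Cl>>CC[C:6]1=[CH:1][CH2:3][C@H:2](Cl)[C@@H:7](C#N)[CH2:5]1`. Two bonds form: C3-C2 forms between a methylene end and the chlorine-bearing carbon, and C5-C7 forms between the other methylene end and the cyano-bearing carbon. C1-C6 rises to a double bond. C3-C1 drops to a single bond, C6-C5 drops to a single bond, and C2-C7 drops to a single bond. The path taken is the endo one. The product `CCC1=CC[C@H](Cl)[C@@H](C#N)C1`, labelled `CC[C:6]1=[CH:1][CH2:3][C@H:2](Cl)[C@@H:7](C#N)[CH2:5]1`, is a cyclohexene, with its ring double bond between C1 and C6. The ethyl group stays on C6, and C3 and C5 are now ring methylene groups. The chlorine atom stays on C2, which is bonded to C3, and the cyano group stays on C7, which is bonded to C5. C5 lies between C7 and C6, and C2 stands across the ring from C6. C2 and C7 are neighbouring stereocentres, each with its configuration defined in the drawn product.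

As drawn, this reaction is a Diels-Alder reaction; a card of that class is counted over 49 such reactions that we have computed ourselves, each with a path that joins its two ends; all of them are computed here along the path that puts the dienophile's carbonyl, cyano or nitro group endo (under the diene, towards its two inner carbons) and places the carbon that bears it 1,3 to the diene's substituted carbon on the new ring, and pair a 2-substituted open-chain diene with an (E)-1,2-disubstituted alkene. Energies are electronic energies at ωB97M-V/def2-TZVP//B3LYP-D3(BJ)/def2-SVP in the gas phase; a barrier counts from the separated molecules. The card's barriers have a median of 19.3 kcal/mol; eight of ten lie between 15.5 kcal/mol and 25.4 kcal/mol. The card's test on itself: each member is left out in turn and given the median of the others; the mean absolute error is 3.1 kcal/mol, and 37% of the estimates lie within two kcal/mol. Made without this reaction, the estimate is 19.3 kcal/mol. Calculated, the barrier is 19.4 kcal/mol. Among the card's barriers this one lies inside the span that holds eight of ten. At 0.1 kcal/mol too low, the estimate's miss is smaller than the card's mean error of 3.1 kcal/mol. At the saddle point, for C3-C2 eight of ten of the card's reactions have 2.07 Å to 2.22 Å, the card estimates 2.15 Å, and the calculation gives 2.20 Å; for C5-C7 eight of ten of the card's reactions have 2.24 Å to 2.47 Å, the card estimates 2.33 Å, and the calculation gives 2.31 Å. By how far its bonds have changed, this is an early transition state.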